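`Brc1ccc([C:4]2=[CH:9][CH2:7]O[CH2:5]2)cc1`

A bromophenyl group sits on C4, which is one end of the ring double bond to C9. C5 and C7 are methylene carbons, each bonded to the ring oxygen; C5 stands next to C4 and C7 next to C9. H5 sits on C5 and H7 on C7. The reaction is `Brc1ccc([C:4]2=[CH:9][CH2:7]O[CH2:5]2)cc1>>Brc1ccc(-[c:4]2[cH:9][cH:7]o[cH:5]2)cc1.[H][H]`. The step drawn here, read from left to right, is a loss of dihydrogen from a five-membered ring (a 1,4-elimination across the ring). The C5-H5 bond breaks, the H7-C7 bond breaks and the H7-H5 bond forms. C9-C4 drops to a single bond, C4-C5 rises to a double bond and C7-C9 rises to a double bond.

From these structures one would expect both carbon-hydrogen bonds to stretch in a single transition state, with H7 and H5 approaching each other. The forecaster reasoned that the adjacent oxygen would help the transition state by weakening these bonds a little. The bromophenyl group was thought to change little. The forecaster argued that the furan ring would provide a weak driving force. The forecaster judged that this would place the barrier above that of the related loss of dihydrogen from a cyclohexadiene. It concluded that the electronic energy of the step would be uphill from reactant to products.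

Barriers are counted from the reactant at its lowest located minimum; unless something else is named they are given in electronic energy, in the gas phase, at ωB97M-V/def2-TZVP//B3LYP-D3(BJ)/def2-SVP. The calculation finds a barrier in electronic energy above the reactant at its lowest located minimum at ωB97M-V/def2-TZVP//B3LYP-D3(BJ)/def2-SVP in the gas phase that comes to 54.1 kcal/mol. The blind forecast of 52.0 kcal/mol for the barrier in electronic energy above the reactant at its lowest located minimum at ωB97M-V/def2-TZVP//B3LYP-D3(BJ)/def2-SVP in the gas phase lies 2.1 kcal/mol under the calculated value.

The first correction brings a barrier in electronic energy with zero-point energy above the reactant at its lowest located minimum at ωB97M-V/def2-TZVP//B3LYP-D3(BJ)/def2-SVP in the gas phase that comes to 49.5 kcal/mol. The enthalpy of activation is the enthalpy of the saddle point minus that of the reactant, and it includes the zero-point energy and the thermal energy of both. For this step the next rung of the ladder carries a barrier in enthalpy above the reactant at its lowest located minimum at ωB97M-V/def2-TZVP//B3LYP-D3(BJ)/def2-SVP in the gas phase that comes to 49.0 kcal/mol. One rung up stands a barrier in free energy (harmonic, 1 atm) above the reactant at its lowest located minimum at ωB97M-V/def2-TZVP//B3LYP-D3(BJ)/def2-SVP in the gas phase that comes to 50.3 kcal/mol. A separate treatment of the soft vibrations yields a barrier in free energy (low modes after Grimme, 1 atm) above the reactant at its lowest located minimum at ωB97M-V/def2-TZVP//B3LYP-D3(BJ)/def2-SVP in the gas phase that comes to 50.1 kcal/mol. The change of standard state then gives a barrier in free energy (harmonic, 1 M) above the reactant at its lowest located minimum at ωB97M-V/def2-TZVP//B3LYP-D3(BJ)/def2-SVP in the gas phase that comes to 50.3 kcal/mol, and its counterpart is a barrier in free energy (low modes after Grimme, 1 M) above the reactant at its lowest located minimum at ωB97M-V/def2-TZVP//B3LYP-D3(BJ)/def2-SVP in the gas phase that comes to 50.1 kcal/mol.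

The count can also begin elsewhere. A second starting point enters with a barrier in electronic energy above the minimum at the reactant end of the path at ωB97M-V/def2-TZVP//B3LYP-D3(BJ)/def2-SVP in the gas phase that comes to 54.1 kcal/mol.

The step leads to the furan `Brc1ccc(-c2ccoc2)cc1` and dihydrogen `[H][H]`. For this end of the step the calculation yields a 12.7 kcal/mol reaction energy in electronic energy between the minima at the two ends of the path at B3LYP-D3(BJ)/def2-SVP in the gas phase. Its companion is a 13.9 kcal/mol reaction energy in electronic energy between the minima at the two ends of the path at ωB97M-V/def2-TZVP//B3LYP-D3(BJ)/def2-SVP in the gas phase. A further count of the same step comes to a 14.8 kcal/mol reaction energy in electronic energy between the separate, relaxed molecules of the two sides at ωB97M-V/def2-TZVP//B3LYP-D3(BJ)/def2-SVP in the gas phase. The blind forecast of 14.0 kcal/mol for the reaction energy in electronic energy between the separate, relaxed molecules of the two sides at ωB97M-V/def2-TZVP//B3LYP-D3(BJ)/def2-SVP in the gas phase lies 0.8 kcal/mol under the calculated value and counts as a hit.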